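Read from the left side of `C=[C:1]1O[CH:4]=[CH:6][N:3]1C>>C=[C:1]1O[C@H:4]1/[CH:6]=[N:3]/C`, C1 carries an exocyclic methylene group and is bonded to the ring oxygen and to N3; N3 carries a methyl group; C4 and C6 each carry one hydrogen, with C4 bonded to the ring oxygen and C6 bonded to N3. By its class are meant the steps of two public data sets, computed anew, that share its pattern of bonds formed, broken and changed in order between the same elements. The reactant is one molecule with a five-membered ring made up of C1, the ring oxygen, C4, C6 and N3. One carbon-carbon double bond lies inside that ring, between C4 and C6, and another lies outside it, between C1 and its methylene carbon. C1 and C4 are each bonded to the ring oxygen, so the two carbons stand one atom apart across the ring. N3 has three carbon neighbours, C1, C6 and the methyl carbon, and bears no hydrogen. Both structures are neutral as drawn, with no formal charge on any atom. No other molecule enters the step and none leaves it. Across the step C1-C4 forms and N3-C1 breaks, while N3-C6 rises to a double bond and C4-C6 drops to a single bond. At the saddle point the reacting atoms C1, C4, C6 and N3 form a ring of four atoms. The product holds a new three-membered ring of C1, C4 and the ring oxygen, with the exocyclic methylene group on C1. C4 now bears C6 as a substituent outside that ring and, with four different neighbours, is drawn as a stereocentre. N3 now bears the methyl group and a double bond to C6.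

Electronic energies in the gas phase, barriers from the minimum at the reactant end of the path; both levels on geometries from B3LYP-D3(BJ)/def2-SVP. -1.2 kcal/mol: by so much this step's barrier moves from M06-2X/def2-TZVP, 86.9 kcal/mol, to ωB97M-V/def2-TZVP, 85.7 kcal/mol. The 196 steps of its class computed alike show -1.6 kcal/mol in the median for that change, eight of ten between -2.2 kcal/mol and 0.0 kcal/mol: this step lies inside that span. The barrier at M06-2X/def2-TZVP with the class's median added came within 1.6 kcal/mol of the barrier at ωB97M-V/def2-TZVP in eight of ten or more of these steps: allow for as much on a next step of the class. For this step the sum is 85.3 kcal/mol and the barrier at ωB97M-V/def2-TZVP 85.7 kcal/mol: 0.4 kcal/mol apart, within the allowance; taken as it is, the barrier at M06-2X/def2-TZVP misses that at ωB97M-V/def2-TZVP by 1.2 kcal/mol; this step is itself among the 196 steps counted.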